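`C=CC[N+:1](=[CH2:3])[O-:7].NC(=O)[CH:9]=[CH2:8]`

Two bonds have to be made, C3-C8 and O7-C9, and nothing drawn has to be broken outright. That claim deserves checking against the structures. The first partner is `C=CC[N+:1](=[CH2:3])[O-:7]`: N1 carries a formal positive charge and an allyl group, is drawn doubly bonded to the methylene carbon C3, and is singly bonded to O7, which carries the formal negative charge. The second partner is `NC(=O)[CH:9]=[CH2:8]`: a terminal methylene C8 drawn doubly bonded to C9, and C9 bears the primary amide group. The product is `C=CC[N:1]1[CH2:3][CH2:8][C@@H:9](C(N)=O)[O:7]1`, a ring of five atoms in which C3 is joined to C8 and O7 to C9.

What else has to give way? C3-N1 drops to a single bond, and C8-C9 drops to a single bond. The formal charges on N1 and O7 are gone in the product. The reacting atoms N1, C3, C8, C9 and O7 form a ring of five atoms at the transition state, which has the exo shape with the amide carbonyl group s-cis to the reacting C8-C9 double bond.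

The drawing leaves several things open. Does the path pass through an intermediate? Where on the path does the transition state lie? Which of the two new bonds has come further there? How high is the barrier?

Before any of these can be answered, the terms need fixing. For the bonds, charges are IAO charges and bond orders are Wiberg bond orders in the IAO basis. For the energies, what follows is electronic energy at B3LYP-D3(BJ)/def2-SVP in the gas phase wherever nothing else is named, with each barrier counted from the complex of the two partners.

The place to begin is the reactant end, and what has to be known there is how the two pairs of atoms stand and what the energy is. 2% into the stretch of the path in which the bonds change, the electronic energy at B3LYP-D3(BJ)/def2-SVP in the gas phase stands at 3.2 kcal/mol above the complex of the two partners; C3-C8 is 2.65 Å long (bond order 0.08), O7-C9 is 2.57 Å long (0.06).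

Is there a stop on the way from here to the ring? According to the computed profile, the path runs in one stage.

The next thing to know is the position of the top. On the computed path, the transition state lies at 43% of the stretch of the path in which the bonds change. A position alone says nothing about the bonds, which need their own check, and judged by how far the bond changes have come, the transition state is early.

Do the carbon-carbon contact and the oxygen-carbon contact stand equally at that top? In the optimised saddle point C3-C8 is further along than O7-C9 at the transition state. Each bond also has its own mark on the path: C3-C8 is half changed at 44% of the stretch of the path in which the bonds change, and O7-C9 is half changed at 62% of that stretch.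

Now the height. The calculation finds a 10.9 kcal/mol barrier in electronic energy above the complex of the two partners at B3LYP-D3(BJ)/def2-SVP in the gas phase. One functional is a thin basis for trusting a height, and a second energy on the same geometry comes out as a 14.7 kcal/mol barrier in electronic energy above the complex of the two partners at ωB97M-V/def2-TZVP//B3LYP-D3(BJ)/def2-SVP in the gas phase.

What remains is the product end, where the thing to look at is the state of the two new ring bonds and the energy that goes with it. 96% into the stretch of the path in which the bonds change, the electronic energy at B3LYP-D3(BJ)/def2-SVP in the gas phase stands at 14.4 kcal/mol below the complex of the two partners; C3-C8 is 1.56 Å long (bond order 0.96), O7-C9 is 1.61 Å long (0.84).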